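Question: for the addition of `C=CC` to `[H]/N=C/C=O`, follow the changing bonds along the computed path and state where the transition state lies and how high the barrier is.

Answer. At the reactant end there are two separate molecules. The labelled drawing of one is `[H]/N=[CH:6]/[CH:1]=O`. In it the imine carbon C6 and the aldehyde carbon C1 are joined directly by a single bond, C6 carries the nitrogen double bond, and C1 carries the oxygen double bond. The other partner is `C[CH:4]=[CH2:7]`, an alkene whose carbon C4 bears the methyl group and whose carbon C7 is the methylene end. The product is `[H]/N=[CH:6]/[CH2:7][C@H:4](C)[CH:1]=O`. Reading the two sides against each other gives the list of changes. C4-C1 forms, which puts the aldehyde group on the carbon with the methyl group. C7-C6 forms, which ties the methylene end to the imine carbon. C1-C6 breaks, and the two alkene carbons now stand between the atoms it once joined. C4-C7 drops to a single bond. Two bonds form and one breaks, and at the transition state the reacting atoms C1, C4, C7 and C6 make up a ring of four atoms.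

Three things are open. Where on the path does the transition state lie? How far has each of the changing bonds come there? How high is the barrier?

Two conventions are needed for the walk along the path. For the bonds, by bond order is meant the Wiberg bond order in the IAO basis. For the heights, energies are given in electronic energy at B3LYP-D3(BJ)/def2-SVP in the gas phase, unless something else is named, and a barrier is counted from the complex of the two partners.

The place to look on the climb is the set of three contacts around C1 and C6, namely the two new carbon-carbon contacts and the bond that is given up. In the calculation, at 26% of the stretch of the path in which the bonds change the electronic energy at B3LYP-D3(BJ)/def2-SVP in the gas phase is 41.4 kcal/mol above the complex of the two partners, with C4-C1 at 1.98 Å (bond order 0.26), C7-C6 at 2.25 Å (0.08), C1-C6 at 1.58 Å (0.89).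

Next comes the top of the path. The search for the saddle point finds that the transition state comes at 48% of the stretch of the path in which the bonds change, and judged by how far the bond changes have come, the transition state is central. The same three contacts are the thing to read there: at 48% of the stretch of the path in which the bonds change the electronic energy at B3LYP-D3(BJ)/def2-SVP in the gas phase is 62.6 kcal/mol above the complex of the two partners, with C4-C1 at 1.72 Å (bond order 0.64), C7-C6 at 2.11 Å (0.30), C1-C6 at 1.76 Å (0.61). Which of the two new bonds has come further at this point? C4-C1 is further along than C7-C6 at the transition state. How does the breaking bond stand against the new bond at C1? The computed bond orders say that at the transition state, C1-C6 is less advanced than C4-C1.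

Do the bond changes fall into separate episodes? Along the path the bonds change in one stage.

The height of the saddle point comes out as a 62.6 kcal/mol barrier in electronic energy above the complex of the two partners at B3LYP-D3(BJ)/def2-SVP in the gas phase. A single-point energy on the same geometries yields a 63.4 kcal/mol barrier in electronic energy above the complex of the two partners at ωB97M-V/def2-TZVP//B3LYP-D3(BJ)/def2-SVP in the gas phase.

What remains is the product end, where the question is how close the four carbons stand to the chain drawn for the product. There, at 97% of the stretch of the path in which the bonds change the electronic energy at B3LYP-D3(BJ)/def2-SVP in the gas phase is 4.5 kcal/mol above the complex of the two partners, with C4-C1 at 1.51 Å (bond order 0.96), C7-C6 at 1.68 Å (0.92), C1-C6 at 2.24 Å (0.07).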